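Let us put the two molecules on the board: `C1C[N+:8]([O-:5])=[CH:7]C1.C[C:2](C)=[CH:6]C(F)(F)F>>C[C:2]1(C)[O:5][N:8]2CCC[C@H:7]2[C@@H:6]1C(F)(F)F`. On the left, C7 is a ring carbon with one hydrogen, joined by a double bond to N8. N8 sits in the same ring, carries O5 and has a formal positive charge, while O5 has a formal negative charge. In the other molecule, C2 bears two methyl groups, and C6 bears one hydrogen and the trifluoromethyl group.

Reading across the arrow, C7-C6 forms and O5-C2 forms. C7-N8 drops to a single bond, and C6-C2 drops to a single bond. The drawn product has a new ring of five atoms: C2, O5, N8, C7 and C6. As drawn, from left to right, this step is a 1,3-dipolar cycloaddition of a nitrone to an alkene.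

We optimise the saddle point and the minima on both sides at B3LYP-D3(BJ)/def2-SVP in the gas phase, and every other level is a single point on those geometries. At the saddle point the reacting atoms form a ring of five atoms, and this transition state is the exo one. How high is the saddle point? And how far does that number differ from level to level?

The level is B3LYP-D3(BJ)/def2-SVP in the gas phase, the energies are given in electronic energy and a barrier is counted from the separated molecules, unless something else is named. Our starting number is a barrier of 3.0 kcal/mol at B3LYP-D3(BJ)/def2-SVP in the gas phase, in electronic energy, above the separated molecules. The first single point gives a barrier of 12.6 kcal/mol at B3LYP/def2-SVP//B3LYP-D3(BJ)/def2-SVP in the gas phase, in electronic energy, above the separated molecules. Next on the board we write a barrier of 10.5 kcal/mol at B3LYP-D3(BJ)/def2-TZVP//B3LYP-D3(BJ)/def2-SVP in the gas phase, in electronic energy, above the separated molecules. Then comes a barrier of 4.6 kcal/mol at M06-2X/6-31G(d)//B3LYP-D3(BJ)/def2-SVP in the gas phase, in electronic energy, above the separated molecules. Beside it we place a barrier of 10.5 kcal/mol at M06-2X/def2-TZVP//B3LYP-D3(BJ)/def2-SVP in the gas phase, in electronic energy, above the separated molecules. The list of barriers closes with a barrier of 5.1 kcal/mol at ωB97X-D/def2-SVP//B3LYP-D3(BJ)/def2-SVP in the gas phase, in electronic energy, above the separated molecules.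

Now the whole step, from the molecules on the left to the product on the right. We begin with a reaction energy of -32.8 kcal/mol at B3LYP-D3(BJ)/def2-SVP in the gas phase, in electronic energy, between the separate, relaxed molecules of the two sides. In the same sequence of single points, the calculation has a reaction energy of -23.7 kcal/mol at B3LYP/def2-SVP//B3LYP-D3(BJ)/def2-SVP in the gas phase, in electronic energy, between the separate, relaxed molecules of the two sides. We add a reaction energy of -23.4 kcal/mol at B3LYP-D3(BJ)/def2-TZVP//B3LYP-D3(BJ)/def2-SVP in the gas phase, in electronic energy, between the separate, relaxed molecules of the two sides. The next entry is a reaction energy of -43.7 kcal/mol at M06-2X/6-31G(d)//B3LYP-D3(BJ)/def2-SVP in the gas phase, in electronic energy, between the separate, relaxed molecules of the two sides. After it stands a reaction energy of -34.5 kcal/mol at M06-2X/def2-TZVP//B3LYP-D3(BJ)/def2-SVP in the gas phase, in electronic energy, between the separate, relaxed molecules of the two sides. The column ends with a reaction energy of -39.7 kcal/mol at ωB97X-D/def2-SVP//B3LYP-D3(BJ)/def2-SVP in the gas phase, in electronic energy, between the separate, relaxed molecules of the two sides.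

How large is each shift of the barrier? Taking the levels in the same sequence, set against B3LYP-D3(BJ)/def2-SVP, B3LYP/def2-SVP//B3LYP-D3(BJ)/def2-SVP raises the barrier, counted from the separated molecules, by 9.6 kcal/mol; both barriers are in electronic energy in the gas phase. Next, set against B3LYP-D3(BJ)/def2-SVP, B3LYP-D3(BJ)/def2-TZVP//B3LYP-D3(BJ)/def2-SVP raises the barrier, counted from the separated molecules, by 7.5 kcal/mol; both barriers are in electronic energy in the gas phase. On the following line of the board, set against B3LYP-D3(BJ)/def2-SVP, M06-2X/6-31G(d)//B3LYP-D3(BJ)/def2-SVP raises the barrier, counted from the separated molecules, by 1.6 kcal/mol; both barriers are in electronic energy in the gas phase. Beneath that, set against B3LYP-D3(BJ)/def2-SVP, M06-2X/def2-TZVP//B3LYP-D3(BJ)/def2-SVP raises the barrier, counted from the separated molecules, by 7.5 kcal/mol; both barriers are in electronic energy in the gas phase. And at the foot of the board, set against B3LYP-D3(BJ)/def2-SVP, ωB97X-D/def2-SVP//B3LYP-D3(BJ)/def2-SVP raises the barrier, counted from the separated molecules, by 2.1 kcal/mol; both barriers are in electronic energy in the gas phase.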